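The forecaster's first thought on seeing `NC(=O)C/C=C\O` next to `N[C@]12C[C@H]1[C@@H](O)O2` is that two rings would have to close at once from an open chain. Let us draw what anyone can read off the structures. With labels the step is `N[C:2](C/[CH:7]=[CH:4]\O)=[O:9]>>N[C@:2]12C[C@H:7]1[C@@H:4](O)[O:9]2`. C2 is the amide carbon, carrying the amino group and doubly bonded to O9. C7 and C4 are the two alkene carbons, and C4 bears the hydroxyl group. One methylene carbon links C2 to C7. In the product the C2-C7 bond forms and the C4-O9 bond forms. That gives a ring of four atoms, C2, C7, C4 and O9, and the methylene carbon completes a ring of three atoms on the C2-C7 edge. C4-C7 drops to a single bond, and C2-O9 drops to a single bond.

Now the reasoning from the structures alone. The forecaster pictured the carbonyl group adding across the alkene in a thermal four-center closure, and it thought that such a closure would have no easy route. It reasoned that the amino group stabilizes the carbonyl group and that this would be given up as C2 takes on four neighbours. The forecaster argued that the hydroxyl group should do the same service for the alkene, which would likewise be given up. The forecaster held that the fused bicycle would offer very little new bonding in return. It expected no polar or radical detour that could soften the climb. On these points the forecaster concluded that the barrier should be very high.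

For the look of the transition state, the forecaster reasoned that a strongly uphill step should have a late transition state, so the forming bonds would already be fairly short. The forecaster guessed that the carbon-oxygen closure at the hydroxyl-bearing carbon would be the more advanced partner, so its length should be the shorter of the two.

We turn to the geometry. The calculation gives lengths of 2.14 Å for C2-C7 and 1.56 Å for C4-O9 at the transition state. For reference, the finished bicycle has C2-C7 at 1.53 Å at the product end of the path and C4-O9 at 1.45 Å. To ask how far each bond has come we need a convention: the charges are IAO charges and the bond orders are of Wiberg's kind, in the IAO basis, at B3LYP-D3(BJ)/def2-SVP. By that count, C2-C7 stands at 34% of its change in bond order at the transition state, while C4-O9 stands at 80% of its change in bond order. The calculation also finds that the two forming bonds have made 57% of their change in bond order on average. The two old double bonds appear as C4-C7 with a bond order of 1.07 and C2-O9 with a bond order of 1.17. As for the course of events, the path runs in one stage, and along the path C2-C7 lags behind C4-O9.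

Where does the charge go while this happens? At the alkene carbon next to the methylene group the calculation gives -0.28 e on C7 at the reactant end of the path and -0.50 e on C7 at the transition state. Its hydroxyl-bearing neighbour carries 0.09 e on C4 at the reactant end of the path and 0.27 e on C4 at the transition state.

Now we need energies, and the convention for them: what follows is electronic energy at M06-2X/def2-TZVP on geometries from B3LYP-D3(BJ)/def2-SVP in the gas phase wherever nothing else is named, with each barrier counted from the minimum at the reactant end of the path. The calculation gives a 69.4 kcal/mol barrier in electronic energy above the minimum at the reactant end of the path at M06-2X/def2-TZVP//B3LYP-D3(BJ)/def2-SVP in the gas phase. Across the whole step it gives a reaction energy of 46.5 kcal/mol in electronic energy between the minima at the two ends of the path at M06-2X/def2-TZVP//B3LYP-D3(BJ)/def2-SVP in the gas phase.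

So we go through the items one by one. On the height of the climb: the blind forecast of 65.0 kcal/mol for the barrier in electronic energy above the minimum at the reactant end of the path at M06-2X/def2-TZVP//B3LYP-D3(BJ)/def2-SVP in the gas phase came out 4.4 kcal/mol too low. On where the saddle point lies along the path: the blind forecast that the transition state would be late does not hold: the transition state is central. On the carbon-carbon distance: the blind forecast of 2.02 Å for C2-C7 at the transition state came out 0.12 Å too short, which counts as a hit. On the carbon-oxygen distance: the forecast of 1.92 Å for C4-O9 came out 0.36 Å too long.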